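In `CO/[CH:8]=[CH:6]/[CH:5]=[CH:4]/COC/[CH:7]=[CH:3]/C(F)(F)F>>CO[C@H:8]1[CH:6]=[CH:5][C@H:4]2COC[C@@H:7]2[C@H:3]1C(F)(F)F` two bonds have to be made, C8-C3 and C4-C7, and no bond is broken outright. Four other bonds change their order: C8-C6 drops to a single bond, C5-C4 drops to a single bond, C3-C7 drops to a single bond, and C6-C5 rises to a double bond.

Which atoms carry these changes? C8, C6, C5 and C4 are the four carbons of the diene, two double bonds joined by the single bond C6-C5. C7 and C3 are the two carbons of the third double bond, the alkene.

What hangs on these carbons? C8, at one end of the diene, bears the methoxy group. C4, at the other end, carries a methylene group, which leads through the ether oxygen and a second methylene group to C7. C3 bears the trifluoromethyl group. Each of the six carbons also carries one hydrogen, on both sides of the arrow.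

How many molecules take part? One: the diene and the alkene belong to the same chain, so this is a ring closure within a single molecule.

Which rings does the product have? The new bond C4-C7 joins the two ends of the oxygen-bearing chain, so a five-membered ring appears, made of C4, a methylene group, the oxygen, a methylene group and C7. The new bond C8-C3 completes a six-membered ring of carbon alone, made of C8, C6, C5, C4, C7 and C3. The two rings share C4-C7, and the six-membered ring holds its one double bond between C6 and C5. The methoxy group and the trifluoromethyl group end up on neighbouring ring carbons, C8 and C3. As drawn, C8, C4, C7 and C3 are all stereocentres. The transition state of this closure, as computed, has the trans shape.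

How high is the barrier to this closure?

Energies are electronic, at B3LYP-D3(BJ)/def2-SVP; the barrier is counted from the minimum at the reactant end of the path; each number in a solvent rests on single points at the gas-phase geometries and is set against the gas phase; 0.5 kcal/mol or less counts as about the same.

The calculation finds a barrier of 16.8 kcal/mol in the gas phase.

With the conductor-like model, acetonitrile lowers the barrier by 0.6 kcal/mol; toluene lowers it by 0.3 kcal/mol: the second counts as about the same as in the gas phase.

With SMD, acetonitrile lowers the barrier by 0.6 kcal/mol; toluene lowers it by 0.2 kcal/mol: the second counts as about the same as in the gas phase.

For each solvent the two continuum models, the conductor-like one and SMD, give barriers within 0.5 kcal/mol of each other.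

By charge is meant the IAO charge.

The labelled atoms are, as drawn, the six carbons C8, C6, C5, C4, C7 and C3, at which C8-C3 and C4-C7 form, C8-C6, C5-C4 and C3-C7 drop to single bonds, and C6-C5 rises to a double bond.

At the transition state the labelled atoms bear about as much charge, signs aside, as at the reactant end of the path.

In every 100 steps computed alike whose labelled atoms bear about as much charge, signs aside, at the transition state, acetonitrile in the conductor-like model lowers the barrier in 47, raises it in 18 and leaves it about the same in 35: this step belongs to the 47 with the lower barrier; in SMD acetonitrile lowers this step's barrier.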